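Start with the frontier orbitals of the two molecules in `O=[C:6]=[C:2](F)F.FC(F)(F)[C:3]#[C:4]Oc1ccccc1>>O=[C:6]1[C:2](F)(F)[C:4](Oc2ccccc2)=[C:3]1C(F)(F)F`. Here partner A is `O=[C:6]=[C:2](F)F`, which bears C2 and C6, and partner B is `FC(F)(F)[C:3]#[C:4]Oc1ccccc1`, which bears C3 and C4. The calculation places the HOMO of partner A at -6.6 eV at B3LYP-D3(BJ)/def2-SVP and the LUMO of partner A at -2.8 eV at B3LYP-D3(BJ)/def2-SVP. Beside them stand the HOMO of partner B at -7.0 eV at B3LYP-D3(BJ)/def2-SVP and the LUMO of partner B at -1.0 eV at B3LYP-D3(BJ)/def2-SVP. Which pairing of a filled orbital with an empty one lies closer in energy? Of the two pairings, the gap from the HOMO of partner A to the LUMO of partner B at B3LYP-D3(BJ)/def2-SVP, 5.6 eV, is larger than the gap from the HOMO of partner B to the LUMO of partner A at B3LYP-D3(BJ)/def2-SVP, 4.2 eV.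

As drawn, from left to right, this step is a [2+2] cycloaddition of a ketene with an alkyne to a cyclobutenone.

What has to change in the drawn structures? C2 carries two fluorine atoms, C6 the carbonyl oxygen, C3 the trifluoromethyl group and C4 the phenoxy group. Two bonds form: C2-C4 and C6-C3. The fluorinated carbon thus joins the carbon with the phenoxy group, and the carbonyl carbon joins the carbon with the trifluoromethyl group. C2-C6 drops to a single bond, and the triple bond C3-C4 ends as a double bond. The product holds a four-membered ring.

How far apart are the atoms of the new bonds at the saddle point? The optimised structure has lengths of 3.06 Å for C2-C4 and 2.11 Å for C6-C3 at the transition state. The drawn product has C2-C4 measuring 1.54 Å at the product end of the path and C6-C3 measuring 1.48 Å.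

Which motion carries the system across the saddle point? The structure has a single imaginary frequency of 187i cm-1. In that motion, C6-C3 makes up 91% of the stretching of the two forming bonds in the imaginary mode, and C2-C4 makes up 9% of the stretching of the two forming bonds in the imaginary mode.

By bond order is meant the Wiberg bond order in the IAO basis, at B3LYP-D3(BJ)/def2-SVP. Which of the two new bonds has come further? The saddle point has C2-C4 with a bond order of 0.03 at the transition state and C6-C3 with a bond order of 0.26. In terms of progress, C2-C4 has made 3% of its change in bond order, and C6-C3 has made 25% of its change in bond order. At the transition state, C2-C4 is less advanced than C6-C3.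

And the two bonds already present between the reacting carbons? The same structure has C2-C6 with a bond order of 1.56 at the transition state and C3-C4 with a bond order of 2.37.

Where on the path does this structure lie? Here on average the two forming bonds stand at 14% of their change in bond order, and the saddle point is early.

Now the energies. The setting, unless another is named: enthalpy, ωB97M-V/def2-TZVP//B3LYP-D3(BJ)/def2-SVP, the gas phase, with a barrier measured from the separated molecules. What does it cost to bend each partner into the shape of the saddle point? For the two partners, the electronic distortion energy of partner A at B3LYP-D3(BJ)/def2-SVP in the gas phase, 9.3 kcal/mol, is larger than that of partner B, 3.8 kcal/mol. Against this cost stands an electronic interaction energy of -13.6 kcal/mol between the two distorted partners at the transition state at B3LYP-D3(BJ)/def2-SVP in the gas phase.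

How high is the climb, and where does the step end? The calculation gives a 5.1 kcal/mol barrier in enthalpy above the separated molecules at ωB97M-V/def2-TZVP//B3LYP-D3(BJ)/def2-SVP in the gas phase. The step ends with a reaction energy of -81.7 kcal/mol in enthalpy between the separate, relaxed molecules of the two sides at ωB97M-V/def2-TZVP//B3LYP-D3(BJ)/def2-SVP in the gas phase.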